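`CC[C@@:1]1(c2ccccc2Cl)[CH2:2][C:3](=O)[O:4]1`

The bonds that have to change are C2-C3, C1-O4, C2-C1 and O4-C3, the four links among the labelled atoms of `CC[C@@:1]1(c2ccccc2Cl)[CH2:2][C:3](=O)[O:4]1>>CC[C:1](c1ccccc1Cl)=[CH2:2].O=[C:3]=[O:4]`. The step drawn here, read from left to right, is a loss of carbon dioxide from a beta-lactone ([2+2] cycloreversion to an alkene).

The reactant `CC[C@@:1]1(c2ccccc2Cl)[CH2:2][C:3](=O)[O:4]1` is a single molecule built around one four-membered ring, whose members run C1, C2, C3, O4 and back to C1. C1 is a quaternary carbon: inside the ring it is bonded to C2 and O4, and outside the ring it bears an ethyl group and a phenyl ring. That phenyl ring carries a chlorine on the ortho carbon, the ring carbon next to the one attached to C1. With four different groups on it, C1 is a stereocentre, and the reactant is drawn as a single enantiomer. C2 is a methylene group, bonded to C1 and C3 and bearing two hydrogens. C3 is the carbonyl carbon: it holds a double bond to an oxygen outside the ring and single bonds to C2 and O4, which makes C3 and O4 the ester linkage of the ring. O4 is the ring oxygen, with single bonds to C3 and C1.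

Two bonds of the ring break, C2-C3 and C1-O4, and these two share no atom. Of the other two ring bonds, C2-C1 rises to a double bond and O4-C3 rises to a double bond. The bonds to the ethyl group, to the chlorinated phenyl ring and to the carbonyl oxygen stand outside this change. New in the alkene `[CH2:2]=[C:1](CC)c1ccccc1Cl` is the carbon-carbon double bond, with C1 bearing the ethyl group and the aryl ring and C2 as a methylene end, so C1 is a stereocentre no longer. New in `O=[C:3]=[O:4]` is the second carbon-oxygen double bond, which leaves C3 bearing two oxygens.

In this class one molecule passes through the saddle point; level, geometries and harmonic frequencies: B3LYP-D3(BJ)/def2-SVP; an ideal gas, 298.15 K, 1 atm; barriers count from the reactant at its lowest located minimum. The Gibbs free energy of activation is the electronic barrier plus the changes in zero-point energy and thermal enthalpy, plus the entropy term, which is minus the temperature times the change in entropy. A correction of -3.2 kcal/mol leads from 35.8 kcal/mol in electronic energy to 32.6 kcal/mol in free energy. One molecule keeps its translation and nearly all its rotation: the entropy term alone comes to -1.3 kcal/mol. 170 reactions of the class are counted: their median correction is -2.9 kcal/mol, and four of five run from -3.4 kcal/mol to -2.3 kcal/mol; here it lies inside that range. Among these reactions a correction of -2.9 kcal/mol brought the electronic barrier to the one in free energy, within a margin of 0.6 kcal/mol, in at least four cases in five. Here: 32.9 kcal/mol with the median correction, 32.6 kcal/mol by the calculation: 0.3 kcal/mol apart, inside the margin.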